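On the board we have an imine carbon that carries a methyl group, an N-H unit and an oxygen, and that oxygen carries a formyl group. On the other side of the arrow stand acetonitrile and formic acid.

`C/[C:3](=[N:1]/[H])[O:4][CH:2]=[O:6]>>C[C:3]#[N:1].[OH:6][CH:2]=[O:4]`

As drawn, O6-H1 forms, while N1-H1 and C3-O4 break, and the reacting atoms make a ring of six at the transition state. For the formic acid and the nitrile, where the path ends, the product molecules lie side by side in one complex.

The IAO charges on the named atoms, at B3LYP-D3(BJ)/def2-SVP, in e, each at the reactant end of the path, at the transition state and at the product end: H1 0.26, 0.30, 0.35; N1 -0.44, -0.33, -0.26; C3 0.34, 0.32, 0.20; O4 -0.34, -0.47, -0.48; C2 0.41, 0.42, 0.42; O6 -0.41, -0.46, -0.45.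

O4 is the bridging oxygen between the imine carbon and the formyl carbon, and it ends as the carbonyl oxygen of the acid; on the way to the transition state O4 has become more negative by 0.13 e: the largest such shift among the named atoms. N1 is the imine nitrogen, bonded to H1 at the start and drawn as the nitrile nitrogen afterwards; the largest shift toward positive charge among the named atoms on the way to the transition state is N1's: 0.11 e. By the transition state the larger part of the shift in charge on the named atoms has taken place.

Again reactant end, transition state, product end of the path: the Wiberg orders (IAO basis, at B3LYP-D3(BJ)/def2-SVP) of the bonds that change: O6-H1 0.03, 0.33, 0.75; N1-H1 0.87, 0.53, 0.09; C3-O4 0.91, 0.35, 0.00; C3-N1 1.97, 2.42, 2.84; O4-C2 1.09, 1.45, 1.78; C2-O6 1.84, 1.49, 1.18.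

C3-O4 ties the imine carbon to the formate part, and O6-H1 joins the formyl oxygen to the hydrogen that comes from nitrogen; of the bonds that form or break, C3-O4, which breaks, has come furthest at the transition state, 61% of its change in bond order, and O6-H1, which forms, least, 42%. At O4 and at N1 two of the changing bonds meet. The Wiberg orders of an atom's own changing bonds, summed at the reactant end of the path, then at the transition state, then at the product end: O4 (C3-O4 and O4-C2): 2.00, 1.80, 1.78, with a value at the transition state that is neither its lowest nor its highest by as much as 0.10; N1 (N1-H1 and C3-N1): 2.84, 2.95, 2.93, with a value at the transition state that is neither its lowest nor its highest by as much as 0.10.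

For this passage of H1 across the ring from N1 to O6, we get from the calculation a barrier of 22.9 kcal/mol in electronic energy above the minimum at the reactant end of the path at ωB97M-V/def2-TZVP//B3LYP-D3(BJ)/def2-SVP in the gas phase.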